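`C[C:4]1=[CH:7][CH:3]=[CH:5]C1.FC[CH:9]=[O:2]`

What happens to the barrier of this cycloaddition when the methyl group on C4 is replaced by a phenyl group?

Let us begin with the drawings, because they tell you a lot. The methyl member is `C[C:4]1=[CH:7][CH:3]=[CH:5]C1.FC[CH:9]=[O:2]>>C[C@@:4]12C[C@@H:5]([CH:3]=[CH:7]1)[C@@H:9](CF)[O:2]2`, and the phenyl member is `c1ccc([C:4]2=[CH:7][CH:3]=[CH:5]C2)cc1.FC[CH:9]=[O:2]>>FC[C@H:9]1[C@@H:5]2C[C@@:4](c3ccccc3)([CH:7]=[CH:3]2)[O:2]1`. In both, the five-membered ring carries its group on C4, while C5 at the other end of the diene carries only hydrogen. The partner is the aldehyde `[O:2]=[CH:9]CF`, whose carbon C9 bears the fluoromethyl group. C5-C9 forms and C4-O2 forms, so the varied group stands directly on an atom that gains a bond. C3-C7 rises to a double bond, while C5-C3, C7-C4 and C9-O2 each drop to a single bond. We look at the endo path, where the reacting atoms form a ring of six atoms at the transition state.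

Now think as a forecaster did, with only the structures in hand. The forecaster reasoned that positive charge would gather on C4 at the transition state. It thought a phenyl group would stabilise that charge through conjugation better than a methyl group could. It also expected the phenyl group to raise the frontier orbital of the diene. The forecaster judged the loss of conjugation at C4 to be a minor cost. The forecaster expected the phenyl member to have the lower barrier by a real margin.

Here the level is ωB97M-V/def2-TZVP//B3LYP-D3(BJ)/def2-SVP in the gas phase, energies are told in electronic energy and a barrier is measured from the separated molecules, save where something else is named. The blind forecast that the phenyl member would have the lower barrier does not hold: the barrier in electronic energy above the separated molecules at ωB97M-V/def2-TZVP//B3LYP-D3(BJ)/def2-SVP in the gas phase for the methyl member, 13.2 kcal/mol, is lower than that for the phenyl member, 14.7 kcal/mol. On the size of the gap, the blind forecast of 1.5 kcal/mol for the gap by which the phenyl member would lie below the other, both barriers taken in electronic energy above the separated molecules at ωB97M-V/def2-TZVP//B3LYP-D3(BJ)/def2-SVP in the gas phase, came out 3.0 kcal/mol too large. Set side by side, the barrier in electronic energy above the separated molecules at ωB97M-V/def2-TZVP//B3LYP-D3(BJ)/def2-SVP in the gas phase of the phenyl member lies 1.5 kcal/mol above that of the methyl member.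

Next, look at each transition state, one bond at a time. Take the bond that closes on C4: C4-O2 at the transition state of the methyl member, 2.14 Å, is shorter than that bond at the transition state of the phenyl member, 2.18 Å. Then comes the bond at the other end of the diene: C5-C9 at the transition state of the phenyl member, 1.89 Å, is shorter than that bond at the transition state of the methyl member, 1.94 Å.

Lengths are one measure, and bond orders are another. The bond orders are of Wiberg's kind, in the IAO basis, at B3LYP-D3(BJ)/def2-SVP. Measured this way, the mean share of their change in bond order that the two forming bonds have made at the transition state of the methyl member, 43%, and that at the transition state of the phenyl member, 43%, are about the same. Within each member, at the transition state of the methyl member, C5-C9 is further along than C4-O2, and C5-C9 is further along than C4-O2 at the transition state of the phenyl member. On how evenly the two bonds change, the calculation has that the synchronicity at the transition state of the phenyl member, 0.68, is smaller than that at the transition state of the methyl member, 0.74. As for the place on the path, the transition state is central in both members.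

The step ends at the bicyclic products `C[C@]12C=C[C@H](C1)[C@@H](CF)O2` and `FC[C@@H]1O[C@]2(c3ccccc3)C=C[C@H]1C2`, and the reaction energy in electronic energy between the separate, relaxed molecules of the two sides at ωB97M-V/def2-TZVP//B3LYP-D3(BJ)/def2-SVP in the gas phase for the methyl member, -17.0 kcal/mol, is lower than that for the phenyl member, -14.3 kcal/mol. A second pair of barriers stands beside the first for you to compare: the barrier in electronic energy above the separated molecules at B3LYP-D3(BJ)/def2-SVP in the gas phase for the phenyl member, 11.3 kcal/mol, is higher than that for the methyl member, 9.2 kcal/mol.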